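A: Take `FC(F)[n:5]1[n:2][cH:9][n:7][n:6]1>>FC(F)[N-:5][N+:2]#[CH:9].[N:7]#[N:6]`. C9-N7 breaks and N5-N6 breaks, and no bond forms between atoms that were apart. The five-membered ring opens: N6 and N7 leave as `N#N`, while N5, N2 and C9 stay joined in the open chain `C#[N+][N-]C(F)F`.

B: Where does the variation sit?

A: On N5. The difluoromethyl member carries that group there, and the phenyl member, `c1ccc(-n2ncnn2)cc1`, carries a phenyl group on the same atom. The ring is otherwise identical.

B: So the group stands directly on a reacting atom, one end of N5-N6. C9 is two bonds from N5 through N2, and C9-N7 lies on the opposite side of the ring. What does the swap do to the barrier? Does it alter N5-N6 at the transition state? Does its effect reach C9-N7?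

A: For the energies, energies are given in electronic energy at ωB97M-V/def2-TZVP//B3LYP-D3(BJ)/def2-SVP in the gas phase and a barrier is counted from the reactant at its lowest located minimum, unless something else is named. On the computed path, going from the difluoromethyl member to the phenyl member raises the barrier in electronic energy above the reactant at its lowest located minimum at ωB97M-V/def2-TZVP//B3LYP-D3(BJ)/def2-SVP in the gas phase by 5.0 kcal/mol, from 43.4 kcal/mol to 48.4 kcal/mol.

B: Now the saddle points. Where does each one stand on its path?

A: Judged from the calculation, the transition state is late in both members.

B: Start with N5-N6, which holds the group. How long is it in each member? Then C9-N7: how long is that one? How far have the two bonds come, and how evenly?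

A: For the progress of the bonds, by bond order is meant the Wiberg bond order in the IAO basis, at B3LYP-D3(BJ)/def2-SVP. In the optimised structures, the two members are about the same in the C9-N7 distance, the N5-N6 distance, the mean share of their change in bond order that the two breaking bonds have made and the synchronicity, all at the transition state.

B: Where does each step end? As drawn, both open chains have a negative formal charge on N5 and a positive one on N2.

A: In the calculation, the reaction energy in electronic energy between the separate, relaxed molecules of the two sides at ωB97M-V/def2-TZVP//B3LYP-D3(BJ)/def2-SVP in the gas phase for the phenyl member, 22.2 kcal/mol, is higher than that for the difluoromethyl member, 16.3 kcal/mol.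

B: And the barriers at the level used for the geometries?

A: The calculation adds that the barrier in electronic energy above the reactant at its lowest located minimum at B3LYP-D3(BJ)/def2-SVP in the gas phase for the difluoromethyl member, 37.8 kcal/mol, is lower than that for the phenyl member, 40.6 kcal/mol.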